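Reading the groups off `O1[C@@H](n2c(=O)c(F)c(OC[CH:1]=[CH2:7])[c:3]c2)[C@@H]([C@@H]([C@H]1CO)O)O>>[c:3]12cn(c(=O)c(c2OC[CH:1][CH2:7]1)F)[C@@H]1O[C@H](CO)[C@@H](O)[C@H]1O`: C3 is a ring carbon that carries the radical and has no hydrogen on it. One neighbour of C3 is the ring carbon bearing the allyl ether oxygen. The other neighbour is a ring carbon with one hydrogen, and that carbon is bonded to the ring nitrogen, which bears the sugar. Fluorine sits on the ring carbon beyond the oxygen-bearing one, next to the carbonyl group. C7 is the terminal methylene of the allyl group, and C1 is its inner carbon, linked through a methylene to the ether oxygen.

This is a six-membered ring closure by an aryl radical on an allyl group.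

One bond forms, C7-C3. C7-C1 falls to a single bond, and the radical sits on C1 in the product. How far apart are C7 and C3 in the transition structure? Has the C7-C1 double bond stretched much there?

The optimised structure has C7-C3 measuring 2.34 Å at the saddle, and a C7-C1 distance of 1.34 Å in the transition state. For comparison, the calculation returns C7-C1 measuring 1.32 Å at the path's reactant end, and a C7-C1 distance of 1.48 Å at the path's end. The closed ring has C7-C3 of length 1.51 Å at the end of the path.

How high is the climb, and where does the step finish? Behind both geometries and energies stands OrbMol v2 (a neural network potential). For the energies, counting starts at the starting minimum, in gas-phase free energy (1 atm, 298 K, low modes treated after Grimme). The climb comes out as a barrier of 6.3 kcal/mol. The ring closure comes with a reaction energy of -39.8 kcal/mol, between the path's two minima. The barrier rests on a single starting conformer. The potential imitates ωB97M-V in def2-TZVPD.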